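What happens to the bonds in `[H]/N=[CH:1]\C.[H]/N=[C:4](\C)[OH:2]>>[H]/N=[C:1](C)/[C:4](C)=N/[H].[OH2:2]`, and how high is the barrier of that step?

Let us begin with what the two molecules carry at their reacting atoms. In the imine `[H]/N=[CH:1]\C`, C1 bears a methyl group and the hydrogen H1, and a double bond joins it to a nitrogen that carries one hydrogen. In `[H]/N=[C:4](\C)[OH:2]`, C4 bears a methyl group and the hydroxyl oxygen O2, and it too has a double bond to a nitrogen with one hydrogen.

The bonds that change in this step: a carbon-carbon bond forms, a hydrogen-oxygen bond forms, a carbon-hydrogen bond breaks and a carbon-oxygen bond breaks; the members of its class, steps that start from two molecules, drawn from a public data set and recomputed here, share this pattern. The class takes in which changing bonds share an atom and leaves out all else in a structure; in size the members go up to 10 non-hydrogen atoms.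

Now take the step bond by bond. C1 is the carbon that gives up H1: C1-H1 breaks. C4 is the carbon that gives up its hydroxyl group: C4-O2 breaks. Two bonds form in the same step: O2-H1 forms between the oxygen and the hydrogen, and C4-C1 forms between the two carbons. At the saddle point the reacting atoms form a ring of four atoms, in the order C1, C4, O2, H1.

New in the product `[H]/N=[C:1](C)/[C:4](C)=N/[H]` is the bond that links the two carbons: C1 now bears C4 in place of H1, and C4 bears C1 in place of O2. The other product is water, `[OH2:2]`, where O2 bears the former H1 beside the hydrogen it had in `[H]/N=C(\C)O`.

Both barriers count from the separated molecules, at B3LYP-D3(BJ)/def2-SVP, with geometries and harmonic frequencies of that level, as ideal gases at 298.15 K and 1 atm each; in this class two molecules meet at the saddle point. To reach a free energy of activation the electronic barrier is corrected for zero-point energy, for thermal enthalpy and, through minus the temperature times its change, for entropy. This step's barrier: 78.8 kcal/mol in electronic energy, 87.1 kcal/mol in free energy; the correction is +8.3 kcal/mol. At the saddle point the two partners travel and tumble as one body; the free motion that is lost shows in the entropy term, +12.0 kcal/mol by itself. 71 of this class's steps give a median correction of +8.2 kcal/mol; their middle four fifths span +6.4 kcal/mol to +9.4 kcal/mol; the step told here lies inside that range. The rule to carry over: electronic barrier plus 8.2 kcal/mol gives the barrier in free energy, within 1.8 kcal/mol for at least four in five counted steps. Here: 78.8 kcal/mol plus 8.2 kcal/mol makes 87.0 kcal/mol, against 87.1 kcal/mol computed: 0.1 kcal/mol apart, inside the margin.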